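The question: what happens along the step `CC(C)[C@@H]1[C@@H](C)[C@@H:3]2[CH:1]=[N:2][C@@:8]1(C)[N:9]=[N:6]2>>CC(C)[C@@H]1[C@@H](C)[CH:3]=[CH:1][N:2]=[C:8]1C.[N:6]#[N:9]`, and how high is its barrier?

The reactant holds a six-membered ring of C3, C1, N2, C8 and two further carbons, bridged across C3 and C8 by N6 and N9. C8 carries a methyl group and is bonded to N2, N9 and the ring carbon that bears the isopropyl group. C3 carries one hydrogen and is bonded to C1, N6 and the ring carbon that bears the other methyl group. C1 carries one hydrogen and is doubly bonded to N2. As drawn, C8-N9 and N6-C3 break, and N9 and N6 leave as dinitrogen. In the ring, C3-C1 rises to a double bond, C8-N2 rises to a double bond, and C1-N2 drops to a single bond; in the departing bridge, N6-N9 rises to a triple bond.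

The step drawn here, read from left to right, is a retro-Diels-Alder loss of dinitrogen from the bicyclic adduct of an azine and an alkene.

From the structures one would expect C8-N9 to lengthen first. The forecaster reasoned that N2 could stabilize the electron deficiency developing at the fully substituted C8, so that C8 would let go of N9 more easily. The forecaster expected N6-C3 to hold on longer and to give way only past the transition state, so the path should run in two stages through one saddle point. The forecaster reasoned that the release of dinitrogen should supply a large driving force, and that such a step should reach its transition state early. The forecaster guessed a figure for the barrier on that same ground.

Now to the path. What follows is electronic energy at B3LYP-D3(BJ)/def2-SVP in the gas phase wherever nothing else is named, with each barrier counted from the minimum at the reactant end of the path. The bond orders are of Wiberg's kind, in the IAO basis and the charges are IAO charges.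

Where on the path does the transition state lie? The transition state comes at 25% of the stretch of the path in which the bonds change. The blind forecast that the transition state would be early holds: the two breaking bonds have made 38% of their change in bond order at the transition state, on average: by that measure (under 40% early, over 60% late) it is early; where it lies on the way, in per cent of the stretch, is another measure.

For the height of the transition state, the calculation gives a 10.1 kcal/mol barrier in electronic energy above the minimum at the reactant end of the path at ωB97M-V/def2-TZVP//B3LYP-D3(BJ)/def2-SVP in the gas phase. The path's own profile carries a 6.9 kcal/mol barrier in electronic energy above the minimum at the reactant end of the path at B3LYP-D3(BJ)/def2-SVP in the gas phase. The blind forecast of 27.0 kcal/mol for the barrier in electronic energy above the minimum at the reactant end of the path at B3LYP-D3(BJ)/def2-SVP in the gas phase came out 20.1 kcal/mol too high.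

Do C8-N9 and N6-C3 change one after the other? The blind forecast that C8-N9 would change before N6-C3 along the path does not hold: along the path N6-C3 and C8-N9 change together. C8-N9 reaches half of its change at 33% of the stretch of the path in which the bonds change, and N6-C3 reaches half of its change at 32% of that stretch. N6-C3 and C8-N9 are about equally far along at the transition state. The blind forecast that the path would run in two stages does not hold: along the path the bonds change in one stage.

Now to C8-N9 and N6-C3 once more: 50% into the stretch of the path in which the bonds change, the electronic energy at B3LYP-D3(BJ)/def2-SVP in the gas phase stands at 1.4 kcal/mol below the minimum at the reactant end of the path; C8-N9 is 2.06 Å long (bond order 0.25), N6-C3 is 2.10 Å long (0.25). Staying with the same atoms, C8, N9, N6 and C3, 97% into that stretch the energy stands at -21.2 kcal/mol; C8-N9 is 2.45 Å long (bond order 0.05), N6-C3 is 2.58 Å long (0.05).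

At 97% of that stretch the path is not yet at its end: the energy there lies 12.5 kcal/mol above the minimum at the product end of the path. The step has a reaction energy in electronic energy between the minima at the two ends of the path at B3LYP-D3(BJ)/def2-SVP in the gas phase that comes to -33.7 kcal/mol.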